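Start with what sits around the reacting atoms in `CC(=O)c1ccc(/[N:8]=[C:9](\C)[CH-:5][N+:4]#[C:3]C)cc1>>CC(=O)c1ccc(-[n:8]2[c:3](C)[n:4][cH:5][c:9]2C)cc1`. You see a methyl group on C3 and another on C9, one hydrogen on C5, and on N8 a benzene ring with an acetyl group at the opposite position. C5 bears the formal negative charge and N4 the formal positive one. The step drawn here, read from left to right, is a ring closure of a C-imidoyl nitrile ylide to an imidazole. What has to happen? Count the bonds: C3-N8 forms, and none breaks. The product holds a five-membered ring. Going by the drawing, C5-C9 rises to a double bond, C3-N4 drops from a triple to a double bond and C9-N8 drops to a single bond.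

That leaves you with questions. How close are C3 and N8 at the saddle point? Where do C5-C9, C3-N4 and C9-N8 stand there? Does charge move on the two joining atoms?

Take the saddle point, which has a single imaginary frequency of 96i cm-1. How far apart are the two atoms? The optimised structure has a C3-N8 distance of 2.64 Å at the transition state, and the path ends with a C3-N8 distance of 1.39 Å at the product end of the path.

Now the bonds themselves: the bond orders are of Wiberg's kind, in the IAO basis and the charges are IAO charges, at B3LYP-D3(BJ)/def2-SVP. The joining pair shows a C3-N8 bond order of 0.15 at the transition state, and C3-N8 stands at 7% of its change in bond order. Along the chain you find a C5-C9 bond order of 1.21, a C3-N4 bond order of 2.17 and a C9-N8 bond order of 1.61. And the charges? On the carbon side, set a charge of 0.07 e on C3 at the reactant end of the path beside a charge of 0.13 e on C3 at the transition state. On the nitrogen side, set a charge of -0.32 e on N8 at the reactant end of the path beside a charge of -0.33 e on N8 at the transition state.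

Where on the path does this point lie? The saddle point is early.

Now the energies. Barriers are counted from the minimum at the reactant end of the path; unless something else is named they are given in electronic energy, in the gas phase, at ωB97M-V/def2-TZVP//B3LYP-D3(BJ)/def2-SVP. How high is the climb? The calculation gives a barrier of 0.8 kcal/mol in electronic energy above the minimum at the reactant end of the path at ωB97M-V/def2-TZVP//B3LYP-D3(BJ)/def2-SVP in the gas phase. And where does the step end? It closes with a reaction energy of -62.6 kcal/mol in electronic energy between the minima at the two ends of the path at ωB97M-V/def2-TZVP//B3LYP-D3(BJ)/def2-SVP in the gas phase.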